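Start from the drawing: `Br/[CH:4]=[CH:3]/[CH:5]=[CH2:6].COC(=O)C[CH:2]=[O:7]>>COC(=O)C[C@@H:2]1[CH2:6][CH:5]=[CH:3][C@H:4](Br)[O:7]1`. C4 carries the bromine at one end of the diene, and C6 is the methylene end at the other. C2 is the aldehyde carbon, with O7 double-bonded to it and a methylene next door that links it to the ester group. As drawn, from left to right, this step is a hetero-Diels-Alder reaction of a diene with a heterodienophile. Two bonds form, C6-C2 and C4-O7. C5-C3 rises to a double bond, while C6-C5, C3-C4 and C2-O7 drop to single bonds.

The forecaster reasoned that an aldehyde was a poor partner without activation. It reasoned that the ester would add little activation across its methylene spacer. The forecaster expected a mediocre match of orbital energies with this diene. The forecaster concluded that the barrier would sit above that of an unsubstituted carbonyl and diene. For the energy balance, the forecaster reasoned that trading two pi bonds for a carbon-oxygen and a carbon-carbon sigma bond would release energy. It expected less release than with an all-carbon pair because the carbonyl pi bond was strong.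

Now the height of the saddle point. Energies are given in electronic energy at ωB97M-V/def2-TZVP//B3LYP-D3(BJ)/def2-SVP in the gas phase and a barrier is counted from the separated molecules, unless something else is named. The path computed for this step runs through the endo saddle point, though the exo one is lower in energy. The calculation gives a barrier of 23.6 kcal/mol in electronic energy above the separated molecules at ωB97M-V/def2-TZVP//B3LYP-D3(BJ)/def2-SVP in the gas phase. For that height, the blind forecast of 30.0 kcal/mol for the barrier in electronic energy above the separated molecules at ωB97M-V/def2-TZVP//B3LYP-D3(BJ)/def2-SVP in the gas phase turned out 6.4 kcal/mol too high.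

Next kind of energy along: the saddle point comes out with a barrier of 26.1 kcal/mol in electronic energy with zero-point energy above the separated molecules at ωB97M-V/def2-TZVP//B3LYP-D3(BJ)/def2-SVP in the gas phase.

The enthalpy of activation is the difference in enthalpy between the saddle point and the starting molecules. Here that means a barrier of 24.9 kcal/mol in enthalpy above the separated molecules at ωB97M-V/def2-TZVP//B3LYP-D3(BJ)/def2-SVP in the gas phase. Then comes a barrier of 40.1 kcal/mol in free energy (harmonic, 1 atm) above the separated molecules at ωB97M-V/def2-TZVP//B3LYP-D3(BJ)/def2-SVP in the gas phase. The treatment of the low modes brings a barrier of 40.7 kcal/mol in free energy (low modes after Grimme, 1 atm) above the separated molecules at ωB97M-V/def2-TZVP//B3LYP-D3(BJ)/def2-SVP in the gas phase. Changing the standard state as well brings a barrier of 38.8 kcal/mol in free energy (low modes after Grimme, 1 M) above the separated molecules at ωB97M-V/def2-TZVP//B3LYP-D3(BJ)/def2-SVP in the gas phase.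

Now swap the method on fixed structures: keeping the structures of the saddle point and of the minima on both sides as B3LYP-D3(BJ)/def2-SVP gave them, the barrier in electronic energy above the separated molecules in the gas phase is 17.4 kcal/mol at B3LYP-D3(BJ)/def2-SVP, 24.4 kcal/mol at M06-2X/def2-TZVP, 15.7 kcal/mol at PBE0-D3(BJ)/def2-SVP, 25.2 kcal/mol at ωB97X-D/def2-TZVP and 23.6 kcal/mol at ωB97M-V/def2-TZVP.

Continuum solvent comes last. At B3LYP-D3(BJ)/def2-SVP, in electronic energy, the SMD (solvation model based on density) continuum model of toluene in place of the gas phase raises the barrier, counted from the separated molecules, by 1.2 kcal/mol. For the other solvent, at B3LYP-D3(BJ)/def2-SVP, in electronic energy, the SMD (solvation model based on density) continuum model of acetonitrile in place of the gas phase raises the barrier, counted from the separated molecules, by 1.6 kcal/mol.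

The step leads to a reaction energy that comes to -27.6 kcal/mol in electronic energy between the minima at the two ends of the path at ωB97M-V/def2-TZVP//B3LYP-D3(BJ)/def2-SVP in the gas phase. The blind forecast of -17.0 kcal/mol for the reaction energy in electronic energy between the separate, relaxed molecules of the two sides at ωB97M-V/def2-TZVP//B3LYP-D3(BJ)/def2-SVP in the gas phase turned out 15.3 kcal/mol too high.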